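Which bonds have to be made and broken in this step, `CC(C)(C)/[CH:4]=[N+:3](/C)[O-:6].FC(F)(F)[C:5]#[CH:2]>>CC(C)(C)[C@@H:4]1[N:3](C)[O:6][C:5](C(F)(F)F)=[CH:2]1`?

As drawn, from left to right, this step is a 1,3-dipolar cycloaddition of a nitrone to an alkyne.

Two bonds have to be made, C4-C2 and O6-C5, and none is broken outright. The nitrone holds the chain C4, N3, O6: C4 is double-bonded to N3, N3 bears a methyl group and the formal positive charge, and O6 bears the formal negative charge. C4 carries one hydrogen and a tert-butyl group. The alkyne is a terminal one: C2 carries a hydrogen, C5 carries a trifluoromethyl group, and a triple bond joins the two. As drawn, C4 bonds to the hydrogen-bearing end of the alkyne, and O6 bonds to the end with the trifluoromethyl group. The product side holds one molecule, a five-membered ring of N3, O6, C5, C2 and C4, with no formal charges. C4-N3 drops to a single bond, and C2-C5 is a double bond in the ring. C4 now has four different substituents and is drawn with one configuration.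

All energies are electronic energies in the gas phase; a reaction energy is the difference between the separate, relaxed molecules of the two sides; the two levels differ in how the energy is computed, not in the structures: the geometries are those of B3LYP-D3(BJ)/def2-SVP.

At B3LYP-D3(BJ)/def2-SVP this step's reaction energy is -55.2 kcal/mol; at B3LYP-D3(BJ)/def2-TZVP it is -47.8 kcal/mol; that is a shift of +7.4 kcal/mol.

Within the class, over 416 counted steps, the shift has its median at +7.6 kcal/mol; +6.4 kcal/mol to +8.9 kcal/mol holds eight of ten; this step, one of those counted, lies inside that span.

With a further step of this class in hand, add 7.6 kcal/mol to its reaction energy at B3LYP-D3(BJ)/def2-SVP to estimate the one at B3LYP-D3(BJ)/def2-TZVP, give or take 1.3 kcal/mol, that span's farthest reach from its median; that margin is on the change of level alone.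

Worked on this step, -55.2 kcal/mol plus 7.6 kcal/mol makes -47.6 kcal/mol, against -47.8 kcal/mol at B3LYP-D3(BJ)/def2-TZVP; the difference, 0.2 kcal/mol, is inside the margin.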